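`[CH2:6]=[N+:5]=[N-:8].CN(c1ccccc1)[C:1]#[N:4]>>CN(c1ccccc1)[C:1]1=[N:4][N:8]=[N:5][CH2:6]1`

`C[CH:6]=[N+:5]=[N-:8].CN(c1ccccc1)[C:1]#[N:4]>>CN(c1ccccc1)[C:1]1=[N:4][N:8]=[N:5][C@H:6]1C`

Taken from left to right as drawn, each of the two reactions is a 1,3-dipolar cycloaddition of a diazo compound to a cyano group.

One hydrogen on C6 in the hydrogen member is a methyl group in the methyl member. On the left-hand side of each reaction stand two molecules: the diazo compound, a chain of C6, N5 and N8 with a positive charge drawn on N5 and a negative charge on N8, and a cyano group, C1 and N4, on a nitrogen that bears a methyl and a phenyl group. On the right-hand side stands one molecule, with a five-membered ring of C1, N4, N8, N5 and C6. That ring holds two new bonds, C6-C1 and N8-N4, which the left-hand side lacks. No link between two atoms is gone outright: C6-N5 drops to a single bond, and C1-N4 is a triple bond on the left and a double bond on the right. The drawn charges on N5 and N8 are gone from the right-hand side. The changed group sits directly on C6, an atom whose bonds change, on both sides: on the diazo carbon at the left and on a ring carbon at the right. That ring carbon bears two hydrogens in the hydrogen member and one in the methyl member, where it is drawn as a stereocentre.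

Neither kind of energy has structures of its own: structures and harmonic frequencies are those of B3LYP-D3(BJ)/def2-SVP; only the kind of energy changes; level and medium stay B3LYP-D3(BJ)/def2-SVP and the gas phase; right-hand side less left-hand side, taken between the separate, relaxed molecules of the two sides: that is either member's reaction energy; two reaction energies within 1.0 kcal/mol of each other are too close to call; otherwise the more negative one is named as the lower; in the free energies the temperature is 298.15 K and each molecule is an ideal gas at 1 atm; two molecules end as one in both reactions: translation and rotation are given up for vibration, a loss of entropy that the free energy counts and the electronic energy does not.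

In electronic energy the reaction energy of the hydrogen member is -21.4 kcal/mol and that of the methyl member -23.3 kcal/mol; the difference comes to 1.9 kcal/mol, and the lower value belongs to the methyl member.

Taken in free energy, the reaction energy is -4.6 kcal/mol in the hydrogen member's case and -5.5 kcal/mol in the methyl member's: a difference of 0.9 kcal/mol, too close to call.

The difference, the methyl member's reaction energy less the hydrogen member's, is itself a reaction energy: that of a formal exchange, the methyl member's reaction run forwards and the hydrogen member's run backwards.

As the kind of energy changes, the hydrogen member's reaction energy shifts by +16.8 kcal/mol, the methyl member's by +17.8 kcal/mol; that takes the difference from -1.9 kcal/mol to -0.9 kcal/mol: a change of 1.0 kcal/mol.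

For 50 counted pairs from 40 reactions of the class, by size, reaction energies shift by 17.0 kcal/mol in the median and differences change by 0.5 kcal/mol; eight in ten differences change by no more than 1.3 kcal/mol; ranking is possible in electronic energy for 41 pairs: in free energy the ranking comes out the same in 31, opposite in none, too close to call in 10; the pairs counted for the class include this pair.

For one more pair from the class, carry the difference in electronic energy over unchanged; eight times out of ten the difference in free energy lies within 1.3 kcal/mol of that; the lower member stays the lower in 31 of 41 pairs that can be ranked; a difference changes by 0.5 kcal/mol in the median, a reaction energy on its own shifts by 17.0 kcal/mol: at least twice as much; whether the harmonic treatment is right in itself, these counts do not say.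

Carried over unchanged, this pair's difference would be off by 1.0 kcal/mol, within the 1.3 kcal/mol allowed; in electronic energy the lower reaction energy belongs to the methyl member; in free energy the call is too close.

How often such an estimate holds was counted on some computed cases of the class; for further cases it may hold less often.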